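The groups on and next to the reacting atoms can be read straight off the drawing: `CC[C:6](CC#N)([CH2:5]C)[S@:9](C)=[O:8]>>CC/[C:6](CC#N)=[CH:5]/C.C[S:9][OH:8]`. As drawn, from left to right, this step is a sulfoxide syn elimination. The starting molecule has no ring. Its centre is C6, a carbon with no hydrogen on it, and it bears four groups: an unlabelled ethyl group, a cyanomethyl group, a second ethyl group whose methylene carbon is C5, and the sulfur S9. S9 carries a methyl group and the oxygen O8, and it is drawn with a defined configuration. C5 bears the methyl end of its ethyl group, one unnamed hydrogen and the hydrogen H5. Along the connections, H5 and O8 are linked through C5, C6 and S9. One molecule gives two. Two bonds break, H5-C5 and C6-S9, and one forms, H5-O8. In the alkene product C5-C6 rises to a double bond; C5 now bears its methyl group and one hydrogen, and C6 bears its ethyl and cyanomethyl groups. In the other product S9-O8 drops to a single bond; S9 bears the methyl group and O8, and O8 bears the former H5. The two barriers are taken from the reactant at its lowest located minimum; one level serves throughout, B3LYP-D3(BJ)/def2-SVP, for geometries and harmonic frequencies too; free energies are for an ideal gas at 1 atm, 298.15 K; in this class one molecule passes through the saddle point. From electronic to Gibbs free energy a barrier adds three changes: zero-point energy, thermal enthalpy, and entropy times minus the temperature. On this step a correction of -4.5 kcal/mol links the electronic barrier, 21.9 kcal/mol, to the barrier in free energy, 17.4 kcal/mol. -0.7 kcal/mol is the entropy term by itself: translation and nearly all rotation of the single molecule carry through to the saddle point unchanged. The class is counted over 127 steps: their median correction is -4.1 kcal/mol, and four in five of them fall between -5.0 kcal/mol and -3.4 kcal/mol; the step told here lies inside that range. An estimate for a further step of the class: its electronic barrier with 4.1 kcal/mol taken off, give or take 0.9 kcal/mol; at least four counted steps in five bear that out. 21.9 kcal/mol less 4.1 kcal/mol leaves 17.8 kcal/mol; computed: 17.4 kcal/mol; the gap, 0.4 kcal/mol, lies inside the margin. B3LYP-D3(BJ)/def2-SVP puts this step's electronic barrier too low: on the same geometries ωB97M-V/def2-TZVP gives 34.1 kcal/mol.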